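The molecule `c1coc([C:7]([CH2:3][CH2:1][CH:6]=[CH2:2])=[CH2:8])c1` carries two terminal alkene units joined by a chain of two methylene groups. One alkene is the pair C7 and C8, and C7 bears a furan ring as well as the methylene carbon C3. The other alkene is the pair C6 and C2, and C6 is attached to the methylene carbon C1. C3 and C1 are bonded to each other, so the six carbons C8, C7, C3, C1, C6 and C2 form an open chain whose two ends are both methylene termini of double bonds. In the reaction `c1coc([C:7]([CH2:3][CH2:1][CH:6]=[CH2:2])=[CH2:8])c1>>c1coc([C:7](=[CH2:3])[CH2:8][CH2:2][CH:6]=[CH2:1])c1` the bond C2-C8 forms and the bond C1-C3 breaks. In the drawn structures C3-C7 rises to a double bond and C6-C1 rises to a double bond. C7-C8 drops to a single bond, and C2-C6 drops to a single bond. The furan ring stays on C7 throughout, and the product `C=CCCC(=C)c1ccco1` is the same compound as the reactant with the labels exchanged. At the transition state the reacting atoms form a ring of six atoms in a boat shape.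

The forecaster reasoned that the furan-bearing carbon is the middle atom of its three-carbon unit and that this position maps onto itself. From identical ends it inferred a symmetric saddle point, so the two sigma bonds should be equally advanced there and should change together. The forecaster thought that nothing called for an intermediate or a second phase, so a single stage with a central transition state was expected. For the height, the forecaster reasoned that the boat arrangement should cost more than the chair alternative. It reasoned further that the conjugating furan group on C7 should take a little off the barrier of the unsubstituted boat path.

The path is followed from the reactant end, with attention on the two carbon-carbon distances across the ring. On conventions, what follows is electronic energy at B3LYP-D3(BJ)/def2-SVP in the gas phase wherever nothing else is named, with each barrier counted from the minimum at the reactant end of the path, and by bond order is meant the Wiberg bond order in the IAO basis, by charge the IAO charge. Near the start of the bond changes the two ends of the chain stand as follows: 4% into the stretch of the path in which the bonds change, the electronic energy at B3LYP-D3(BJ)/def2-SVP in the gas phase stands at 16.9 kcal/mol above the minimum at the reactant end of the path; C2-C8 is 2.57 Å long (bond order 0.05), C1-C3 is 1.65 Å long (0.92). The next thing to ask is where the top of the profile lies. In the calculation, the transition state lies at 50% of the stretch of the path in which the bonds change. Regarding its position, the blind forecast that the transition state would be central holds: judged by how far the bond changes have come, the transition state is central. The height of this saddle point comes out as a 37.6 kcal/mol barrier in electronic energy above the minimum at the reactant end of the path at B3LYP-D3(BJ)/def2-SVP in the gas phase. A single-point energy on the same geometry gives a 43.4 kcal/mol barrier in electronic energy above the minimum at the reactant end of the path at ωB97M-V/def2-TZVP//B3LYP-D3(BJ)/def2-SVP in the gas phase. As to the height, the blind forecast of 39.0 kcal/mol for the barrier in electronic energy above the minimum at the reactant end of the path at B3LYP-D3(BJ)/def2-SVP in the gas phase came out 1.4 kcal/mol too high, which counts as a hit. Beyond the saddle point the same two distances are inspected again on the product side: 76% into the stretch of the path in which the bonds change, the electronic energy at B3LYP-D3(BJ)/def2-SVP in the gas phase stands at 28.4 kcal/mol above the minimum at the reactant end of the path; C2-C8 is 1.84 Å long (bond order 0.80), C1-C3 is 2.39 Å long (0.14). How is the change shared between the two sigma bonds along the way? For the forming bond, C2-C8 is half changed at 52% of the stretch of the path in which the bonds change; for the breaking bond, C1-C3 is half changed at 47% of that stretch. The blind forecast that the two bonds would change together along the path is left without a verdict here. On the shape of the profile as a whole, the forecast that the path would run in one stage holds: the path has a single stage.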